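In the cyclobutanone `O=[C:6]1[CH2:7][C@@H:8](Br)[CH2:9]1`, the carbonyl carbon C6 bears the molecule's one oxygen atom and is bonded to two methylene carbons, C7 and C9. Both methylene carbons are also bonded to C8, which bears one hydrogen and a bromine atom. The four-membered ring therefore runs C6, C7, C8, C9 and consists of carbon alone. The bromine atom and the carbonyl oxygen are its only two atoms from outside carbon and hydrogen, and they stand on the two ring carbons that share no ring bond. The reaction as drawn is `O=[C:6]1[CH2:7][C@@H:8](Br)[CH2:9]1>>O=[C:6]=[CH2:7].Br[CH:8]=[CH2:9]`.

The step drawn here, read from left to right, is a [2+2] cycloreversion of a cyclobutanone to a ketene and an alkene.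

Of the four ring bonds, two break: C7-C8, which joins a methylene carbon to the bromine-bearing carbon, and C9-C6, which joins the other methylene carbon to the carbonyl carbon. These two bonds lie on opposite edges of the ring and have no atom in common. The remaining two edges persist as connections between the same atoms. C7-C6 links the carbonyl carbon to one methylene carbon, and C8-C9 links the bromine-bearing carbon to the other. No bond forms between atoms that are unconnected in the reactant, and the carbon-oxygen bond and the carbon-bromine bond stand outside the list of changes. One molecule enters the step and two leave it. In the ketene `[CH2:7]=[C:6]=O`, C7-C6 has risen to a double bond, so that C6 bears two double bonds, one to oxygen and one to the methylene end C7. In the alkene `[CH2:9]=[CH:8]Br`, C8-C9 has risen to a double bond, with C8 bearing the bromine atom and one hydrogen and C9 forming a methylene end.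

In this class one molecule passes through the saddle point; level, geometries and harmonic frequencies: B3LYP-D3(BJ)/def2-SVP; an ideal gas, 298.15 K, 1 atm; barriers count from the reactant at its lowest located minimum.

The Gibbs free energy of activation is the electronic barrier plus the changes in zero-point energy and thermal enthalpy, plus the entropy term, which is minus the temperature times the change in entropy.

In electronic energy 53.8 kcal/mol, in free energy 51.4 kcal/mol: this reaction's correction comes to -2.4 kcal/mol.

The entropy term alone comes to -0.3 kcal/mol: a single molecule keeps its translation and nearly all its rotation on the way to the saddle point.

In the 44 reactions counted for this class the median correction is -1.9 kcal/mol, four in five from -2.7 kcal/mol to -1.4 kcal/mol; here it lies inside that range.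

What to try on a further reaction of the class: take off 1.9 kcal/mol, allow a margin of 0.8 kcal/mol; at least four cases in five stayed inside that.

Here: 53.8 kcal/mol less 1.9 kcal/mol leaves 51.9 kcal/mol, against 51.4 kcal/mol computed: 0.5 kcal/mol apart, inside the margin.

How often such an estimate holds was counted on some computed cases of the class; for further cases it may hold less often.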